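The bonds to be made and broken can be read from the reaction as drawn: `C[C:8](Cl)=[C:2]=O.O=[C:5]=[CH:3]Br>>C[C@:8]1(Cl)[C:2](=O)[C@H:3](Br)[C:5]1=O`. The step drawn here, read from left to right, is a [2+2] cycloaddition of two ketenes to a cyclobutane-1,3-dione. Two new bonds, C8-C5 and C2-C3, join the two molecules. No bond is lost outright: C8-C2 drops to a single bond, and C3-C5 drops to a single bond. On the left stand two ketenes. In one, C8 carries a methyl group and a chlorine atom and is double-bonded to C2, whose other double bond goes to oxygen. In the other, C3 carries a hydrogen atom and a bromine atom and is double-bonded to C5, which likewise has a double bond to oxygen. On the right stands one molecule, built on a four-membered ring of C8, C2, C3 and C5. The ring carbonyl carbons C2 and C5 face each other across that ring. The drawing fixes a configuration at C8 and at C3, the two ring carbons that bear halogen. The comparison is of electronic energies in the gas phase; both levels are run on one set of geometries, from B3LYP-D3(BJ)/def2-SVP; a reaction energy is the difference between the separate, relaxed molecules of the two sides. For this step the calculation gives a reaction energy of -35.5 kcal/mol at B3LYP-D3(BJ)/def2-SVP and of -29.0 kcal/mol at B3LYP-D3(BJ)/def2-TZVP: a shift of +6.5 kcal/mol. For this class (52 counted steps), shifts run from +6.0 kcal/mol to +8.0 kcal/mol in eight cases of ten, with a median of +6.9 kcal/mol; this step, one of those counted, lies inside that span. For a further step in this class, the estimate of the reaction energy at B3LYP-D3(BJ)/def2-TZVP is the value at B3LYP-D3(BJ)/def2-SVP plus 6.9 kcal/mol, with a margin of 1.1 kcal/mol, as far as that span reaches from the median; it is the shift's spread that the margin measures: how near either level comes to the true value is another matter. On this step: -35.5 kcal/mol plus 6.9 kcal/mol gives -28.6 kcal/mol; the calculation at B3LYP-D3(BJ)/def2-TZVP has -29.0 kcal/mol; the difference, 0.4 kcal/mol, is inside the margin. With the geometries unchanged, a better level, ωB97M-V/def2-TZVP, gives this step a reaction energy of -35.1 kcal/mol.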